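The forecaster could see the structures of the reacting molecules and of the product, along with the two bonds that form; it could see no number of the calculation. The step as drawn is `O=C(c1cccc([C:7]#[N+:1][S-:5])c1)C(F)(F)F.Cl[C:9]#[CH:8]>>O=C(c1cccc(-[c:7]2[n:1][s:5][cH:8][c:9]2Cl)c1)C(F)(F)F`. The step drawn here, read from left to right, is a 1,3-dipolar cycloaddition of a nitrile sulfide to an alkyne. Partner A is `O=C(c1cccc([C:7]#[N+:1][S-:5])c1)C(F)(F)F`, which bears N1, S5 and C7, and partner B is `[CH:8]#[C:9]Cl`, which bears C8 and C9. In partner A, C7 carries the aryl ring and is triple-bonded to N1, which bears S5. N1 has a positive formal charge and S5 a negative one. A trifluoroacetyl group sits in the meta position of the aryl ring. In partner B, C9 carries the chlorine and C8 carries the hydrogen. The bonds C7-C9 and S5-C8 form, and the product holds a five-membered ring.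

The forecaster reasoned that a nitrile sulfide should be a highly reactive dipole. It thought that the trifluoroacetyl group would lower the orbitals of the dipole somewhat. The forecaster judged partner B to be only moderately activated. It expected a barrier beneath that of an unactivated alkyne. The forecaster reasoned that C7-C9 would join two small atoms with good orbital overlap. Sulfur should form a longer bond to carbon, and S5-C8 should stand at the longer distance at the transition state. Both forming distances were expected to lie well beyond their product values. The forecaster concluded that an exothermic ring closure should place the transition state early.

In the calculation, the path has a single stage. The saddle point has a C7-C9 distance of 2.38 Å at the transition state. The forecast of 2.25 Å for C7-C9 came out 0.13 Å too short, which counts as a hit. At the sulfur end of the forming ring the optimised structure has an S5-C8 distance of 2.68 Å. The forecast of 2.55 Å for S5-C8 came out 0.13 Å too short, which counts as a hit. The two contacts end as bonds, with a C7-C9 distance of 1.45 Å at the product end of the path and an S5-C8 distance of 1.72 Å.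

The next question is how far each bond has changed at the saddle point. The bond orders are of Wiberg's kind, in the IAO basis and the charges are IAO charges, at B3LYP-D3(BJ)/def2-SVP. The new bonds stand at a C7-C9 bond order of 0.21 at the transition state and an S5-C8 bond order of 0.25. The two triple bonds as drawn stand at a C7-N1 bond order of 2.17 and a C9-C8 bond order of 2.57. Measured against the whole path, C7-C9 has made 17% of its change in bond order, and S5-C8 has made 20% of its change in bond order. The two forming bonds have made 19% of their change in bond order on average. S5-C8 and C7-C9 are about equally far along at the transition state, and the structure has a synchronicity of 0.92 at the transition state. On the position of the saddle point along the path, the blind forecast that the transition state would be early holds: the saddle point is early. Between the partners, partner A has given up 0.08 e of charge at the transition state, and partner B has taken up 0.08 e of charge at the transition state.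

Energies come next. Unless something else is named, an energy here is an electronic energy at ωB97M-V/def2-TZVP on geometries from B3LYP-D3(BJ)/def2-SVP in the gas phase, and a barrier is counted from the complex of the two partners. Between the two ends of the path lies a -86.9 kcal/mol reaction energy in electronic energy between the minima at the two ends of the path at ωB97M-V/def2-TZVP//B3LYP-D3(BJ)/def2-SVP in the gas phase. The level of the structures themselves comes with a 15.6 kcal/mol barrier in electronic energy above the complex of the two partners at B3LYP-D3(BJ)/def2-SVP in the gas phase. The climb to the saddle point can be split into the distortion of each partner and their interaction. The 12.1 kcal/mol of electronic energy to distort partner A, the 10.8 kcal/mol of electronic energy to distort partner B and the electronic interaction energy of -15.3 kcal/mol between them add up to the barrier of 7.6 kcal/mol in electronic energy above the separated molecules at B3LYP-D3(BJ)/def2-SVP in the gas phase. One caution: in a basis of this size each partner borrows the other's basis functions once the two are close, which lowers the complex and the transition state by a few kcal/mol against the separated molecules (basis-set superposition). A continuum medium can be placed around the same step. Going from the gas phase to the SMD (solvation model based on density) continuum model of toluene at B3LYP-D3(BJ)/def2-SVP, in electronic energy, raises the barrier, counted from the separated molecules, by 1.7 kcal/mol. Going from the gas phase to the SMD (solvation model based on density) continuum model of acetonitrile at B3LYP-D3(BJ)/def2-SVP, in electronic energy, raises the barrier, counted from the separated molecules, by 2.4 kcal/mol. Last comes a 17.5 kcal/mol barrier in electronic energy above the complex of the two partners at ωB97M-V/def2-TZVP//B3LYP-D3(BJ)/def2-SVP in the gas phase. The blind forecast of 13.0 kcal/mol for the barrier in electronic energy above the complex of the two partners at ωB97M-V/def2-TZVP//B3LYP-D3(BJ)/def2-SVP in the gas phase came out 4.5 kcal/mol too low.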